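The bonds to make and break, named by their atom labels, can be read from this drawing: `C[N-:5][N+:8]#[C:1]C(F)(F)F.CCC[C:2]#[N:6]>>CCC[c:2]1[n:5](C)[n:8][c:1](C(F)(F)F)[n:6]1`. The step drawn here, read from left to right, is a 1,3-dipolar cycloaddition of a nitrile imine to a cyano group.

Two bonds have to be made: C1-N6 forms, and N5-C2 forms. The nitrile imine supplies a chain of three atoms, N5, N8 and C1, with a single bond between N5 and N8 and a triple bond between N8 and C1. N5 holds the negative charge and carries a methyl group. N8 holds the positive charge. C1 carries a trifluoromethyl group. The other molecule brings its cyano group, with C2 and N6 joined by a triple bond, and C2 carries a propyl group. N6 has no group on it. The new bond C1-N6 joins the carbon bearing the trifluoromethyl group to the cyano nitrogen. The new bond N5-C2 joins the methylated nitrogen to the cyano carbon. Two molecules on the left become one on the right, a ring of five atoms holding two carbons and three nitrogens. The two formal charges are gone from the product as drawn. Both triple bonds are gone as well, C1-N8 and N6-C2 each standing as a ring bond on the right. No atom pair comes apart, so the drawing has no bond that breaks outright.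

The two reaction energies told here are taken between the separate, relaxed molecules of the two sides, as the product side's energy less the reactant side's; the geometries, the harmonic frequencies and the energies all come from one level, B3LYP-D3(BJ)/def2-SVP in the gas phase; in this class two molecules become one. This step has an electronic reaction energy of -85.8 kcal/mol; with zero-point energy it stands at -80.9 kcal/mol: a correction of +4.9 kcal/mol. The correction is a change in zero-point energy, the energy that every vibration keeps even at absolute zero: one molecule made from two has more vibrations than the two had together. Taking every class together, over 22,029 computed steps in which two molecules become one, none larger than 28 non-hydrogen atoms, +4.5 kcal/mol is the median correction, and from +3.4 kcal/mol to +5.6 kcal/mol lie four in five; for a similar step of a class not counted here: add 4.5 kcal/mol to its electronic reaction energy; margin 1.1 kcal/mol. That margin comes from the classes counted, most of them cycloadditions, and holds less often outside them. Among 63 counted steps of this class the median correction is +5.4 kcal/mol; +5.0 kcal/mol to +6.5 kcal/mol holds four in five; this step lies under that range. For a further step of the class: add 5.4 kcal/mol to its electronic reaction energy to obtain the one with zero-point energy; margin 1.1 kcal/mol, as far as that range reaches from the median; a margin here is on the correction alone, not on the reaction energy's own accuracy. Here the rule by the count of molecules yields -81.3 kcal/mol and the calculation -80.9 kcal/mol: a gap of 0.4 kcal/mol, inside that rule's margin of 1.1 kcal/mol. With the class's median instead, -85.8 kcal/mol plus 5.4 kcal/mol makes -80.4 kcal/mol, 0.5 kcal/mol away from the computed -80.9 kcal/mol, inside the class's margin of 1.1 kcal/mol; on this step the rule by the count of molecules is the closer of the two; a step beyond the end of the class's range that lies nearer the median can still lie inside the class's margin, which is that range's longer side.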